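`CC[N+:7](=[CH2:4])[O-:9].N#CC[CH:6]=[CH2:1]>>CC[N:7]1[CH2:4][C@@H:6](CC#N)[CH2:1][O:9]1`

`COC(=O)C[N+:7](=[CH2:4])[O-:9].N#CC[CH:6]=[CH2:1]>>COC(=O)C[N:7]1[CH2:4][C@@H:6](CC#N)[CH2:1][O:9]1`

Read from left to right, both reactions drawn here are of one class: each is a 1,3-dipolar cycloaddition of a nitrone to an alkene.

The single change between the two drawings is the group on N7: the ethyl member carries an ethyl group there, and the (methoxycarbonyl)methyl member carries a methylene bearing a methyl ester. Each nitrone is a three-atom unit, C4, N7 and O9, with a C4-N7 double bond, a formal positive charge on N7 and a formal negative charge on O9. The partner is the same molecule in both members: a terminal alkene whose C1 end is a bare methylene and whose C6 end bears a cyanomethyl group. In both reactions two bonds form: C4-C6 and O9-C1. C4-N7 drops to a single bond, and C6-C1 drops to a single bond. The changed group stands on the middle atom of the nitrone. N7 takes part in neither new bond and keeps its three neighbours, and it stands next to C4 and O9, the two nitrone atoms that take on a new bond. Each product is a neutral five-membered ring, an isoxazolidine, running N7, C4, C6, C1, O9 and back to N7. The group on N7 and the cyanomethyl group on C6 stay on this ring as substituents.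

The level and the medium stay the same throughout: B3LYP-D3(BJ)/def2-SVP, in the gas phase; both members' barriers are counted from the separated molecules; a gap is called only where it is larger than 1.0 kcal/mol; both kinds of energy are computed on one set of geometries, optimised at B3LYP-D3(BJ)/def2-SVP, with the harmonic frequencies from there; a free energy here means 298.15 K and an ideal gas at 1 atm for every molecule; two freely moving molecules have become one body at the saddle point, which trades translation and rotation for vibration, and the free energy counts this trade where the electronic energy does not.

The ethyl member's barrier stands at 6.7 kcal/mol and the (methoxycarbonyl)methyl member's at 3.5 kcal/mol in electronic energy; the (methoxycarbonyl)methyl member's is the lower by 3.2 kcal/mol.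

In free energy the calculation gives 21.0 kcal/mol for the ethyl member and 19.1 kcal/mol for the (methoxycarbonyl)methyl member: the two lie 1.9 kcal/mol apart, and the (methoxycarbonyl)methyl member has the lower barrier.

The barriers move by +14.3 kcal/mol for the ethyl member and by +15.6 kcal/mol for the (methoxycarbonyl)methyl member between electronic energy and free energy; the gap, the (methoxycarbonyl)methyl member's barrier less the ethyl member's, goes from -3.2 kcal/mol to -1.9 kcal/mol: a move of 1.3 kcal/mol.

Among 211 counted pairs that 286 reactions of the class form, the sizes of the moves have these medians: 14.6 kcal/mol for a barrier, 0.5 kcal/mol for a gap; for eight of ten gaps the move is 0.8 kcal/mol or less; of the 136 pairs whose gap is called in electronic energy, the order in free energy is the same in 116, the reverse in none and too close to call in 20; this pair is one of those counted.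

When a further pair of the class is taken up, take the gap in electronic energy as the estimate of the gap in free energy, usually to within 0.8 kcal/mol; against a gap's 0.5 kcal/mol, a barrier's own median move is 14.6 kcal/mol: twice as much or more; none of these numbers says how accurate the harmonic treatment is.

This pair's own move of the gap, 1.3 kcal/mol, lies beyond the 0.8 kcal/mol that covers eight cases of ten; and the order stands: the lower barrier is the (methoxycarbonyl)methyl member's in electronic energy and in free energy.

How often such an estimate holds was counted on some computed cases of the class; for further cases it may hold less often.

Outside that comparison, on the same geometries, the more reliable ωB97M-V/def2-TZVP gives electronic barriers of 12.0 kcal/mol for the ethyl member and 10.5 kcal/mol for the (methoxycarbonyl)methyl member. In free energy, by the same corrections as above, they become 26.3 kcal/mol for the ethyl member and 26.1 kcal/mol for the (methoxycarbonyl)methyl member, so there the two barriers are too close to rank.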